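`C1C[N+:6]([O-:9])=[CH:3]C1.COC(=O)C[C:2]#[CH:1]`

Question: what does exchanging the (methoxycarbonyl)methyl group on C2 for a difluoromethyl group do to the barrier and the transition state of this nitrone-alkyne cycloaddition?

The reaction as drawn is `C1C[N+:6]([O-:9])=[CH:3]C1.COC(=O)C[C:2]#[CH:1]>>COC(=O)C[C:2]1=[CH:1][C@@H:3]2CCC[N:6]2[O:9]1`. The cyclic nitrone `C1C[N+:6]([O-:9])=[CH:3]C1` carries O9 on N6, and N6 is double-bonded to C3. Neither of these atoms bears the varied group. The alkyne `COC(=O)C[C:2]#[CH:1]` has a hydrogen on C1, and C2 carries the (methoxycarbonyl)methyl group, joined through a methylene with the ester on it. In the other member, `FC(F)[C:2]#[CH:1]`, C2 carries the difluoromethyl group, with both fluorines on the carbon attached to C2. Two bonds form, C3-C1 and O9-C2, and a ring of five atoms closes. C3-N6 drops to a single bond, and C1-C2 drops from a triple to a double bond. The change therefore sits directly on an atom that gains a bond.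

The forecaster reasoned that the difluoromethyl group would pull electron density out of the alkyne. That pull should make the alkyne a better partner for the nitrone. The forecaster judged the pull of the ester to be milder behind its methylene. The forecaster expected the difluoromethyl alkyne to have the lower barrier, by an amount that would come from an inductive effect passed through one saturated carbon.

Unless something else is named, an energy here is an electronic energy at ωB97M-V/def2-TZVP on geometries from B3LYP-D3(BJ)/def2-SVP in the gas phase, and a barrier is counted from the separated molecules. As to the direction of the effect, the blind forecast that the difluoromethyl member would have the lower barrier holds: the barrier in electronic energy above the separated molecules at ωB97M-V/def2-TZVP//B3LYP-D3(BJ)/def2-SVP in the gas phase for the (methoxycarbonyl)methyl member, 9.4 kcal/mol, is higher than that for the difluoromethyl member, 8.0 kcal/mol. The blind forecast of 1.5 kcal/mol for the gap by which the difluoromethyl member would lie below the other, both barriers taken in electronic energy above the separated molecules at ωB97M-V/def2-TZVP//B3LYP-D3(BJ)/def2-SVP in the gas phase, came out 0.1 kcal/mol too large, which counts as a hit. The barrier in electronic energy above the separated molecules at ωB97M-V/def2-TZVP//B3LYP-D3(BJ)/def2-SVP in the gas phase of the difluoromethyl member lies 1.4 kcal/mol below that of the (methoxycarbonyl)methyl member.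

Now the transition states. The bond at the carbon with the varied group is O9-C2, and the optimised structures show an O9-C2 distance of 2.12 Å at the transition state of the (methoxycarbonyl)methyl member and an O9-C2 distance of 2.09 Å at the transition state of the difluoromethyl member. The other new bond joins C3 to C1, at the alkyne carbon that holds the hydrogen. For this bond, C3-C1 at the transition state of the difluoromethyl member, 2.19 Å, is longer than that bond at the transition state of the (methoxycarbonyl)methyl member, 2.15 Å.

How far have these two bonds come? The bond orders are of Wiberg's kind, in the IAO basis, at B3LYP-D3(BJ)/def2-SVP. On that measure, the two members are about the same in the share of its change in bond order that C3-C1 has made and the share of its change in bond order that O9-C2 has made, all at the transition state. The transition state is early in both members.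

The step ends at the bicyclic products `COC(=O)CC1=C[C@@H]2CCCN2O1` and `FC(F)C1=C[C@@H]2CCCN2O1`, and the reaction energy in electronic energy between the separate, relaxed molecules of the two sides at ωB97M-V/def2-TZVP//B3LYP-D3(BJ)/def2-SVP in the gas phase for the (methoxycarbonyl)methyl member, -53.6 kcal/mol, and that for the difluoromethyl member, -54.0 kcal/mol, are about the same. Finally, the barrier in electronic energy above the separated molecules at B3LYP-D3(BJ)/def2-SVP in the gas phase for the (methoxycarbonyl)methyl member, 4.1 kcal/mol, and that for the difluoromethyl member, 3.6 kcal/mol, are about the same.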